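The reactant `C=[C:3]1[C:8](=O)C[C:9](C)=[C:2]1O` is a five-membered carbon ring. C3 carries an exocyclic methylene group, C2 carries a hydroxyl group, and C9 carries a methyl group. C8 is the ring's carbonyl carbon, bonded to C3 on one side and to a ring methylene on the other, and that methylene leads on to C9.

In the product `C=[C:3]=[C:2](O)[C:9]1(C)C[C:8]1=O` C8 sits in a three-membered ring with C9 and that same methylene. C8-C9 forms and C8-C3 breaks. C2-C3 rises to a double bond, and C2-C9 drops to a single bond. The exocyclic methylene, C3 and C2 end as two cumulated double bonds. The four reacting atoms make up a ring of four in the transition state.

What would one expect from these drawings alone? The forecaster reasoned that the small carbonyl-bearing ring, the cumulated double bonds and the lost conjugation should place the product at a high energy. It reasoned that the transition state should therefore be late. The forecaster thought that a shift of this kind could not pass through a symmetric geometry. It expected C8 to leave C3 and only then to swing over to C9, so that the path would run in two stages. For the barrier, the forecaster argued that the cost of the disfavoured shift should be tempered by the opposed oxygen substituents, and that the ring already keeping C8 near C9 should help as well.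

Two conventions are needed for following the path: what follows is electronic energy at B3LYP-D3(BJ)/def2-SVP in the gas phase wherever nothing else is named, with each barrier counted from the minimum at the reactant end of the path, and bond orders are Wiberg bond orders in the IAO basis.

Where do the two bonds at C8 stand in the middle of the stretch? The calculation gives this midway state of the molecule: 49% into the stretch of the path in which the bonds change, the electronic energy at B3LYP-D3(BJ)/def2-SVP in the gas phase stands at 72.8 kcal/mol above the minimum at the reactant end of the path; C8-C9 is 1.86 Å long (bond order 0.30), C8-C3 is 1.78 Å long (0.76).

How high is the top? The calculation gives a 90.4 kcal/mol barrier in electronic energy above the minimum at the reactant end of the path at B3LYP-D3(BJ)/def2-SVP in the gas phase. A second functional on the same geometries gives a 91.3 kcal/mol barrier in electronic energy above the minimum at the reactant end of the path at ωB97M-V/def2-TZVP//B3LYP-D3(BJ)/def2-SVP in the gas phase. On the height: the blind forecast of 50.0 kcal/mol for the barrier in electronic energy above the minimum at the reactant end of the path at B3LYP-D3(BJ)/def2-SVP in the gas phase came out 40.4 kcal/mol too low.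

Where on the path does this top lie? On the position: the blind forecast that the transition state would be late holds: judged by how far the bond changes have come, the transition state is late.

Do the bonds at C8 change in separate episodes? On the shape of the path: the forecast that the path would run in two stages does not hold: along the path the bonds change in one stage. On the sequence: the forecast that C8-C3 would change before C8-C9 along the path has the midway numbers leaning against it: they put C8-C9 ahead, though not by enough on every measure for a firm call.

What remains is the end of the stretch, where the three-membered ring and the cumulated double bonds are to be looked at. There, 100% into the stretch of the path in which the bonds change, the electronic energy at B3LYP-D3(BJ)/def2-SVP in the gas phase stands at 76.9 kcal/mol above the minimum at the reactant end of the path; C8-C9 is 1.51 Å long (bond order 0.88), C8-C3 is 2.44 Å long (0.05).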